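Question: for the step `N#C[C:6]1(C#N)[CH2:8][N:3]1c1ccccc1>>N#C[C-:6](C#N)[N+:3](c1ccccc1)=[CH2:8]`, where on the path does the transition state lie, and how high is the barrier?

The bond that has to break is C6-C8, the ring bond between the carbon with the two cyano groups and the methylene carbon. No new bond forms between atoms that were apart, and N3-C8 rises to a double bond. In the reactant, N3, C6 and C8 make up a three-membered ring. N3 carries the phenyl ring, C6 carries both cyano groups, and C8 carries two hydrogens. In the product the three-membered ring is gone: N3 stands between C6 and C8, bonded to both, and the phenyl ring stays on it. The drawing puts a formal positive charge on N3 and a formal negative charge on C6, and the two cyano groups stay on C6. The whole change sits in the three atoms of the ring; the phenyl ring and the cyano groups keep their places as drawn.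

As drawn, from left to right, this step is a ring opening of an aziridine to an azomethine ylide.

What is open can be put as questions. How long is C6-C8 at points on the path, and what bond order does it carry there? Where does the transition state lie, judged by the bond changes? In how many stages do the bonds change? How high is the barrier, and where does the product end lie relative to the reactant end?

The answer needs two conventions. Bond orders are Wiberg bond orders in the IAO basis. For the energies, unless something else is named, an energy here is an electronic energy at B3LYP-D3(BJ)/def2-SVP in the gas phase, and a barrier is counted from the minimum at the reactant end of the path.

The atoms to watch on the climb are C6 and C8, the two ends of the bond that has to break. In the calculation, 26% into the stretch of the path in which the bonds change, the electronic energy at B3LYP-D3(BJ)/def2-SVP in the gas phase stands at 15.9 kcal/mol above the minimum at the reactant end of the path; C6-C8 is 1.75 Å long (bond order 0.78).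

The next place to look at is the top of the profile, the saddle point between the two ends of the path. The transition state lies at 63% of the stretch of the path in which the bonds change. Judged by how far the bond changes have come, the transition state is central. The ring bond has its own marker on the path. C6-C8 reaches half of its change at 57% of the stretch of the path in which the bonds change. As for the number of stages, along the path the bonds change in one stage.

The height of the saddle point answers the question of the barrier: the calculation gives the path a barrier of 24.3 kcal/mol in electronic energy above the minimum at the reactant end of the path at B3LYP-D3(BJ)/def2-SVP in the gas phase. Beside it stands a barrier of 32.3 kcal/mol in electronic energy above the minimum at the reactant end of the path at ωB97M-V/def2-TZVP//B3LYP-D3(BJ)/def2-SVP in the gas phase.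

Then the eye returns to C6 and C8 on the product side of the saddle point. 97% into the stretch of the path in which the bonds change, the electronic energy at B3LYP-D3(BJ)/def2-SVP in the gas phase stands at 19.9 kcal/mol above the minimum at the reactant end of the path; C6-C8 is 2.19 Å long (bond order 0.27). The point at 97% of that stretch is not the path's end: its energy stands 21.5 kcal/mol above the minimum at the product end of the path. The step has a reaction energy in electronic energy between the minima at the two ends of the path at B3LYP-D3(BJ)/def2-SVP in the gas phase that comes to -1.6 kcal/mol. B3LYP-D3(BJ)/def2-SVP puts this step's reaction energy too low: on the same geometries ωB97M-V/def2-TZVP gives +6.5 kcal/mol. In electronic energy the step is therefore uphill, not downhill.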